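What could the forecaster see? It could see the drawn structures and the bonds that change, and it could see no number at all. The reaction as drawn is `C=[C:7]=[CH2:2].N[NH:8][CH2:6]O>>C=[CH:7][CH3:2].N/[N:8]=[CH:6]\O`. Partner A is `N[NH:8][CH2:6]O`, which bears H8, H6, C6 and N8, and partner B is `C=[C:7]=[CH2:2]`, which bears C2 and C7. Partner A has H8 on N8 and H6 on C6, and in partner B the carbon C7 lies between two terminal carbons, one of which is C2. C7-H6 and C2-H8 form, and H6-C6 and H8-N8 break. C6-N8 rises to a double bond and C2-C7 drops to a single bond. At the transition state C2, H8, N8, C6, H6 and C7 make a ring of six atoms.

The forecaster reasoned that a transfer of this kind to an unactivated carbon-carbon double bond would not be cheap even if exothermic. Six atoms would have to be organised, and two bonds would be partly broken at once. It argued that a nitrogen-bound hydrogen should keep the barrier below that of an all-carbon donor. It guessed a figure for the barrier on these considerations. The forecaster judged H8 to be protic and H6 to be hydridic. It reasoned that the hydridic transfer would run slightly ahead of the protic one. The forming C2-H8 bond should then still be fairly long at the transition state. The breaking H8-N8 bond should be only moderately stretched. The forecaster concluded that the transition state would be central in bond-order terms.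

What has to be known first? The place of H8 comes before any energy, and the question is how far it stands from N8. The path starts with an H8-N8 distance of 1.02 Å at the reactant end of the path, and the saddle point has an H8-N8 distance of 1.16 Å at the transition state. The forecast of 1.18 Å for H8-N8 is 0.02 Å longer than the calculated value and counts as a hit.

And how far is H8 from its new carbon? The calculation sets a C2-H8 distance of 1.10 Å at the product end of the path against a C2-H8 distance of 1.55 Å at the transition state. The forecast of 1.50 Å for C2-H8 is 0.05 Å shorter than the calculated value and counts as a hit.

The other hydrogen needs the same scrutiny. Between its two carbons, H6 stands with an H6-C6 distance of 1.33 Å and a C7-H6 distance of 1.40 Å.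

Distances alone leave a doubt, for a stretched bond may still carry much of its bonding. What is needed is a measure of bonding itself. Bond orders are Wiberg bond orders in the IAO basis and charges are IAO charges, at B3LYP-D3(BJ)/def2-SVP. In the ring's two heavy-atom bonds, the optimised structure has a C6-N8 bond order of 1.21 at the transition state and a C2-C7 bond order of 1.41. For the bonds to hydrogen, the question is how far each has come. C7-H6 has made 44% of its change in bond order, and C2-H8 has made 31% of its change in bond order. H6-C6 has made 44% of its change in bond order, and H8-N8 has made 31% of its change in bond order. The four forming and breaking bonds have made 38% of their change in bond order on average. The blind forecast that the transition state would be central does not hold: this is an early transition state.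

Does charge move between the partners on the way? Partner A has given up 0.21 e of charge at the transition state, and partner B has taken up 0.21 e of charge at the transition state. Which pair of frontier orbitals lies closer? The gap from the HOMO of partner A to the LUMO of partner B at B3LYP-D3(BJ)/def2-SVP, 6.8 eV, is smaller than the gap from the HOMO of partner B to the LUMO of partner A at B3LYP-D3(BJ)/def2-SVP, 8.5 eV.

That leaves the energy, and its terms must be fixed before any value means anything. Barriers are counted from the complex of the two partners; unless something else is named they are given in electronic energy, in the gas phase, at ωB97M-V/def2-TZVP//B3LYP-D3(BJ)/def2-SVP. Where do the two ends of the path lie relative to each other? The calculation places a -23.4 kcal/mol reaction energy in electronic energy between the minima at the two ends of the path at ωB97M-V/def2-TZVP//B3LYP-D3(BJ)/def2-SVP in the gas phase between them. What does it cost to bring each partner into its shape at the saddle point? The electronic distortion energy of partner A at B3LYP-D3(BJ)/def2-SVP in the gas phase, 43.0 kcal/mol, is larger than that of partner B, 17.9 kcal/mol. Set against this cost stands an electronic interaction energy of -23.2 kcal/mol between the two distorted partners at the transition state at B3LYP-D3(BJ)/def2-SVP in the gas phase.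

How high is the saddle point itself? The barrier in electronic energy above the complex of the two partners in the gas phase, always with the saddle point and the minima on both sides as optimised at B3LYP-D3(BJ)/def2-SVP, comes to 45.9 kcal/mol at B3LYP-D3(BJ)/def2-SVP, 54.2 kcal/mol at M06-2X/def2-TZVP and 54.4 kcal/mol at ωB97M-V/def2-TZVP. The blind forecast of 29.0 kcal/mol for the barrier in electronic energy above the complex of the two partners at ωB97M-V/def2-TZVP//B3LYP-D3(BJ)/def2-SVP in the gas phase lies 25.4 kcal/mol under the calculated value.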